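Both reactions start from the same aldehyde, `COCCC=O`, and the same four-carbon diene chain, and both join the two partners into a six-membered ring that holds one oxygen. The bromo member, drawn with its labels, runs `Br[C:3]([CH:9]=[CH2:8])=[CH2:1].COCC[CH:6]=[O:4]>>COCC[C@@H:6]1[CH2:1][C:3](Br)=[CH:9][CH2:8][O:4]1`. Two bonds form, C1-C6 and C8-O4, and the ring closes through C1, C3, C9, C8, O4 and C6. Along the way C1-C3 drops to a single bond, C9-C8 drops to a single bond, C6-O4 drops to a single bond, and C3-C9 rises to a double bond.

One thing differs: the group on C3. It is bromo in one reaction and methylsulfonyl in the other, where the diene is `[CH2:8]=[CH:9][C:3](=[CH2:1])S(C)(=O)=O`. C3 itself takes on no new bond. It stands right next to C1, one end of the diene, with C9 between it and C8, the other end. A chemist swapping this group has three plain questions. What happens to the barrier? Does C1-C6, the new bond beside the group, get any further at the transition state? And what about C8-O4, the new bond further off?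

Start with the barrier. Energies are given in electronic energy at ωB97M-V/def2-TZVP//B3LYP-D3(BJ)/def2-SVP in the gas phase and a barrier is counted from the separated molecules, unless something else is named. Going from the bromo member to the methylsulfonyl member lowers the barrier in electronic energy above the separated molecules at ωB97M-V/def2-TZVP//B3LYP-D3(BJ)/def2-SVP in the gas phase by 1.1 kcal/mol, from 27.7 kcal/mol to 26.6 kcal/mol.

Now the transition states themselves, where the reacting atoms form a ring of six atoms, exo, in each member. By bond order is meant the Wiberg bond order in the IAO basis, at B3LYP-D3(BJ)/def2-SVP. The transition state is central in both members. Take the bond beside the changed group, along with the mean of the two forming bonds: the two members are about the same in the mean share of their change in bond order that the two forming bonds have made and the share of its change in bond order that C1-C6 has made, all at the transition state. Then comes the other end of the diene, where the share of its change in bond order that C8-O4 has made at the transition state of the bromo member, 34%, is smaller than that at the transition state of the methylsulfonyl member, 40%.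

How evenly do the two new bonds grow? The synchronicity at the transition state of the methylsulfonyl member, 0.96, is larger than that at the transition state of the bromo member, 0.85.

Where does each path end? The products are `COCC[C@@H]1CC(Br)=CCO1` for bromo and `COCC[C@H]1CC(S(C)(=O)=O)=CCO1` for methylsulfonyl, and the reaction energy in electronic energy between the separate, relaxed molecules of the two sides at ωB97M-V/def2-TZVP//B3LYP-D3(BJ)/def2-SVP in the gas phase for the methylsulfonyl member, -31.5 kcal/mol, is lower than that for the bromo member, -29.8 kcal/mol.

The geometry level has its own pair of barriers: the barrier in electronic energy above the separated molecules at B3LYP-D3(BJ)/def2-SVP in the gas phase for the methylsulfonyl member, 20.4 kcal/mol, is lower than that for the bromo member, 22.6 kcal/mol.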